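`C[N+:8](C)([C@@H:6](c1ccc(Br)cc1)[CH:1]=[CH2:9])[O-:5]>>C[N:8](C)[O:5][CH2:9]/[CH:1]=[CH:6]/c1ccc(Br)cc1`

`COC(OC)[C@H:6]([CH:1]=[CH2:9])[N+:8](C)(C)[O-:5]>>COC(OC)/[CH:6]=[CH:1]/[CH2:9][O:5][N:8](C)C`

As drawn, from left to right, either reaction is a [2,3]-Meisenheimer rearrangement of an allylic amine oxide.

The single change between the two structures is the group on C6: a 4-bromophenyl ring in the 4-bromophenyl member, and in the dimethoxymethyl member a carbon that carries two methoxy groups and one hydrogen. Everything else in the two reactants is the same. Each is a tertiary amine oxide: N8 bears two methyl groups, the oxygen O5 and C6, with a formal plus charge on N8 and a formal minus charge on O5. C6 also bears one hydrogen and a vinyl unit, in which C1 is double-bonded to the end methylene C9. In both reactions C9-O5 forms and C6-N8 breaks, while C1-C6 rises to a double bond and C9-C1 drops to a single bond. The changed group stands directly on C6, an atom of the bond that breaks. Each product carries no formal charges: N8 keeps its two methyl groups and its bond to O5, and O5 is now joined to the methylene C9. The new C1-C6 double bond is drawn trans, with C9 on one end and the changed group on the other.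

No structure is optimised anew in the solvent model: the geometries are the gas-phase ones; all barriers here are electronic energies from one level, B3LYP-D3(BJ)/def2-SVP; the two barriers have the same kind of zero: the reactant at its lowest located minimum; which barrier is the lower is said only for gaps over 1.0 kcal/mol.

For the 4-bromophenyl member the barrier in the gas phase is 6.2 kcal/mol, for the dimethoxymethyl member it is 8.9 kcal/mol; the gap is 2.7 kcal/mol, and the lower barrier is the 4-bromophenyl member's.

The barriers in a conductor-like polarizable continuum model of toluene are 7.3 kcal/mol for the 4-bromophenyl member and 11.3 kcal/mol for the dimethoxymethyl member; the 4-bromophenyl member's is the lower by 4.0 kcal/mol.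

Going from the gas phase to the conductor-like model of toluene, the barrier of the 4-bromophenyl member moves by +1.1 kcal/mol, that of the dimethoxymethyl member by +2.4 kcal/mol: the gap (the dimethoxymethyl member's barrier less the 4-bromophenyl member's) goes from +2.7 kcal/mol to +4.0 kcal/mol and so moves by 1.3 kcal/mol.

With 128 pairs of 81 reactions of this class counted, 2.4 kcal/mol is the median size of a barrier's move and 0.5 kcal/mol that of a gap's; eight of ten gaps move by 0.8 kcal/mol or less; the order that is called in the gas phase, in 64 pairs, stands in the conductor-like model of toluene in 60, is turned round in none and is too close to call in 4; this pair is one of those counted.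

If a further pair of this class is in question, the gap in the conductor-like model of toluene is usually found within 0.8 kcal/mol of the gap in the gas phase; against a gap's 0.5 kcal/mol, a barrier's own median move is 2.4 kcal/mol: twice as much or more; what is counted is what the change of medium does to a pair's gap, not the error of the continuum model.

With 1.3 kcal/mol, the move of this pair's gap lies beyond the allowance of 0.8 kcal/mol; and the order stands: the lower barrier is the 4-bromophenyl member's in the gas phase and in the conductor-like model of toluene.

How often such an estimate holds was counted on some computed cases of the class; for further cases it may hold less often.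

With the geometries unchanged, a better level, ωB97M-V/def2-TZVP, gives gas-phase barriers of 15.3 kcal/mol for the 4-bromophenyl member and 19.9 kcal/mol for the dimethoxymethyl member.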